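`C[C:5](=[O:3])[SiH2:8]c1ccc(F)cc1`

Bonds to make and break: Si8-O3 forms and Si8-C5 breaks, in `C[C:5](=[O:3])[SiH2:8]c1ccc(F)cc1>>C[C:5][O:3][SiH2:8]c1ccc(F)cc1`. As drawn, from left to right, this step is a 1,2-shift of silicon from carbon to oxygen in an acylsilane. On the left stands an acylsilane, an acetyl group bonded through its carbonyl carbon to a silicon. C5 is that carbonyl carbon: it carries a methyl group, a double bond to O3 and a single bond to Si8. O3 is bonded to C5 alone. Si8 has four partners: C5, two hydrogens and a phenyl ring, and that ring bears a fluorine para to the silicon. On the right stands a siloxycarbene, an isomer of the acylsilane with the same atoms in a different order. O3 now has two partners, C5 and Si8, and C5-O3 drops to a single bond. The drawing has no carbonyl group on this side. C5 has two bonds here, one to the methyl group and one to O3, with no hydrogen and no formal charge on it: C5 is the carbene centre. Si8 still counts four partners, with O3 standing where C5 stood on the left.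
Reaction energies are differences between the reactant and the product, each at its lowest located minimum; all energies are electronic energies in the gas phase; only the level of the energy changes: the geometries are those of B3LYP-D3(BJ)/def2-SVP. At B3LYP/def2-SVP this step's reaction energy is 31.7 kcal/mol; at B3LYP-D3(BJ)/def2-SVP it is 32.6 kcal/mol: the reaction energy shifts by +0.9 kcal/mol. Among the 105 steps counted for this class, the shift has its median at +1.8 kcal/mol; +0.9 kcal/mol to +2.8 kcal/mol holds eight of ten; this step, one of those counted, lies at the lower end of that span. On a further step of the class, add 1.8 kcal/mol to its reaction energy at B3LYP/def2-SVP to estimate the one at B3LYP-D3(BJ)/def2-SVP; the margin is 1.0 kcal/mol, that span's farthest reach from its median; the margin is on the shift between the two levels alone, not on how accurate either level is. On this step: 31.7 kcal/mol plus 1.8 kcal/mol gives 33.5 kcal/mol; at B3LYP-D3(BJ)/def2-SVP the calculation gives 32.6 kcal/mol, 0.9 kcal/mol away, inside the margin.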